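Here is the step as drawn: `[BH3-:7][NH3+:9].C1CC1[N:1]=[CH2:4]>>[BH2:7][NH2:9].C1CC1[NH:1][CH3:4]`. Two bonds have to be made, H9-N1 and H7-C4, and two have to be broken, H9-N9 and B7-H7. On the left, H9 is bonded to nitrogen N9 and H7 is bonded to boron B7, with B7 and N9 joined to each other. The imine carries a three-membered carbon ring on its nitrogen, and that ring is drawn unchanged on both sides. C4-N1 drops to a single bond. So N1 takes H9 and C4 takes H7. The amine borane is left as `BN`, and the imine has become `CNC1CC1`. As drawn, from left to right, this step is a transfer of two hydrogens from an amine borane to an imine.

How high is the pass between these two sides? Counted from where? And how far does the number move with the method, or with a solvent around the molecules?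

For the figures that answer this, energies are given in electronic energy at ωB97M-V/def2-TZVP//B3LYP-D3(BJ)/def2-SVP in the gas phase, unless something else is named, and a barrier is counted from the separated molecules. The calculation finds a barrier in electronic energy above the separated molecules at ωB97M-V/def2-TZVP//B3LYP-D3(BJ)/def2-SVP in the gas phase that comes to 13.2 kcal/mol. The two partners also form a complex, and that complex is a second place to start counting. Seen from there, the same saddle point has a barrier in electronic energy above the complex of the two partners at ωB97M-V/def2-TZVP//B3LYP-D3(BJ)/def2-SVP in the gas phase that comes to 23.0 kcal/mol.

How far apart do the two zeros lie at the level of the geometries? Counted from the complex of the two partners the barrier in electronic energy at B3LYP-D3(BJ)/def2-SVP in the gas phase is 12.9 kcal/mol higher than counted from the separated molecules. The depth of the complex is no sharp number here: in a double-zeta basis close partners borrow each other's basis functions, and that lowers both the complex and the transition state by a few kcal/mol against the separated molecules.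

Now hold the geometries still and change only the method. Side by side, the barrier in electronic energy above the separated molecules in the gas phase, always with the saddle point and the minima on both sides as optimised at B3LYP-D3(BJ)/def2-SVP, comes to 5.6 kcal/mol at B3LYP-D3(BJ)/def2-SVP, 10.0 kcal/mol at B3LYP-D3(BJ)/def2-TZVP, 10.2 kcal/mol at M06-2X/6-31G(d), 11.6 kcal/mol at ωB97X-D/def2-TZVP and 13.2 kcal/mol at ωB97M-V/def2-TZVP. Each of the other levels can then be read against the geometry's own level, one at a time. Set against B3LYP-D3(BJ)/def2-SVP, B3LYP-D3(BJ)/def2-TZVP//B3LYP-D3(BJ)/def2-SVP raises the barrier, counted from the separated molecules, by 4.4 kcal/mol, both in electronic energy in the gas phase. Next, set against B3LYP-D3(BJ)/def2-SVP, M06-2X/6-31G(d)//B3LYP-D3(BJ)/def2-SVP raises the barrier, counted from the separated molecules, by 4.6 kcal/mol, both in electronic energy in the gas phase. Then, set against B3LYP-D3(BJ)/def2-SVP, ωB97X-D/def2-TZVP//B3LYP-D3(BJ)/def2-SVP raises the barrier, counted from the separated molecules, by 6.0 kcal/mol, both in electronic energy in the gas phase.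

What does a surrounding solvent do to the same saddle point? For one solvent, under two continuum models, going from the gas phase to a conductor-like polarizable continuum model of toluene at B3LYP-D3(BJ)/def2-SVP, in electronic energy, raises the barrier, counted from the separated molecules, by 5.4 kcal/mol, and going from the gas phase to the SMD (solvation model based on density) continuum model of toluene at B3LYP-D3(BJ)/def2-SVP, in electronic energy, raises the barrier, counted from the separated molecules, by 4.8 kcal/mol. For the other solvent, under the same two models, going from the gas phase to a conductor-like polarizable continuum model of acetonitrile at B3LYP-D3(BJ)/def2-SVP, in electronic energy, raises the barrier, counted from the separated molecules, by 9.7 kcal/mol, and going from the gas phase to the SMD (solvation model based on density) continuum model of acetonitrile at B3LYP-D3(BJ)/def2-SVP, in electronic energy, raises the barrier, counted from the separated molecules, by 9.9 kcal/mol.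

Where does the step lead once the hydrogens have moved? The step has a reaction energy in electronic energy between the minima at the two ends of the path at ωB97M-V/def2-TZVP//B3LYP-D3(BJ)/def2-SVP in the gas phase that comes to -24.5 kcal/mol. The path shows a reaction energy in electronic energy between the minima at the two ends of the path at B3LYP-D3(BJ)/def2-SVP in the gas phase that comes to -21.8 kcal/mol.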